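`CO[CH:1]=[C:8]=O.CC(C)(C)OC[CH:9]=[O:5]`

The bonds to be made, C1-C9 and C8-O5, are read from the labels of the drawn reaction, `CO[CH:1]=[C:8]=O.CC(C)(C)OC[CH:9]=[O:5]>>CO[C@H:1]1[C:8](=O)[O:5][C@H:9]1COC(C)(C)C`. The step drawn here, read from left to right, is a [2+2] cycloaddition of a ketene with a carbonyl compound to a beta-lactone.

On the left stands a ketene, `CO[CH:1]=[C:8]=O`, whose chain of two cumulated double bonds runs from C1 through C8 to an unlabelled oxygen. C1 carries one hydrogen and a methoxy group, and C8 carries no hydrogen. The partner, `CC(C)(C)OC[CH:9]=[O:5]`, is an aldehyde: C9 carries one hydrogen, a double bond to O5 and a methylene group, and that methylene group is linked through an ether oxygen to a tert-butyl group. On the right stands a single molecule, `CO[C@H:1]1[C:8](=O)[O:5][C@H:9]1COC(C)(C)C`. It contains a four-membered ring of three carbons and one oxygen. New in it are C1-C9, which joins the methoxy-bearing end of the ketene to the aldehyde carbon, and C8-O5, which joins the central ketene carbon to the aldehyde oxygen. C1-C8 drops to a single bond, and C9-O5 drops to a single bond. C1 and C9 are both drawn as stereocentres, and C8 bears a carbonyl oxygen outside the ring.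

The two levels differ in how the energy is computed, not in the structures: the geometries are those of B3LYP-D3(BJ)/def2-SVP; by reaction energy is meant the difference between the separate, relaxed molecules of the two sides; the energies are electronic, in the gas phase. From B3LYP-D3(BJ)/def2-SVP to B3LYP-D3(BJ)/def2-TZVP this step's reaction energy goes from -44.2 kcal/mol to -37.2 kcal/mol; the shift is +7.0 kcal/mol. Among the 383 steps counted for this class, shifts run from +5.4 kcal/mol to +7.4 kcal/mol in eight cases of ten, with a median of +6.3 kcal/mol; this step, one of those counted, lies inside that span. Given a further step of the class, its reaction energy at B3LYP-D3(BJ)/def2-SVP plus 6.3 kcal/mol stands for the one at B3LYP-D3(BJ)/def2-TZVP, allowing 1.1 kcal/mol, as far as that span reaches from the median; such a margin covers the move from one level to the other and says nothing of the error left at the second. Worked on this step, -44.2 kcal/mol plus 6.3 kcal/mol makes -37.9 kcal/mol; the calculation at B3LYP-D3(BJ)/def2-TZVP has -37.2 kcal/mol; the two values lie 0.7 kcal/mol apart, inside the margin. This step's reaction energy is better taken from ωB97M-V/def2-TZVP, which on the same geometries gives -44.3 kcal/mol.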